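In `COC(=O)[C@@]1(SC)C[C@H:7]2[N:4]=[N:2][C@@H:1]1[CH:6]=[N:5]2>>COC(=O)[C@@]1(SC)C[CH:7]=[N:5][CH:6]=[CH:1]1.[N:2]#[N:4]`, C1 and C7 are the two bridgehead carbons of the bicycle on the left, each bearing one hydrogen. Next to C1 stands a quaternary ring carbon that carries a methyl ester group and a methylthio group; next to C7 stands a methylene group. Three bridges join the bridgeheads: N2 and N4, linked by a double bond; C6 and N5, linked by a double bond; and the quaternary carbon with the methylene group. Reading the two sides against each other, C1-N2 and N4-C7 break, and N2 and N4 leave as dinitrogen. C1-C6 rises to a double bond, C7-N5 rises to a double bond, N2-N4 rises to a triple bond, and N5-C6 drops to a single bond. The ring on the right has six members. The step drawn here, read from left to right, is a retro-Diels-Alder loss of dinitrogen from the bridged adduct of an azine and an alkene or allene.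

The saddle point and the minima on both sides were optimised at B3LYP-D3(BJ)/def2-SVP in the gas phase, and every other level is a single point on those structures. How high is the saddle point above the reactant, and how far does that number differ from level to level? What does the reaction energy come to at each of them? What follows is electronic energy at B3LYP-D3(BJ)/def2-SVP in the gas phase, with each barrier counted from the reactant at its lowest located minimum, wherever nothing else is named.

At the level of the optimisation, the step has a 7.3 kcal/mol barrier at B3LYP-D3(BJ)/def2-SVP in the gas phase, in electronic energy, above the reactant at its lowest located minimum. The first single point on the optimised structures gives a 6.5 kcal/mol barrier at B3LYP/6-31G(d)//B3LYP-D3(BJ)/def2-SVP in the gas phase, in electronic energy, above the reactant at its lowest located minimum. The second gives a 6.9 kcal/mol barrier at B3LYP/def2-SVP//B3LYP-D3(BJ)/def2-SVP in the gas phase, in electronic energy, above the reactant at its lowest located minimum. The third gives a 9.3 kcal/mol barrier at M06-2X/6-311+G(d,p)//B3LYP-D3(BJ)/def2-SVP in the gas phase, in electronic energy, above the reactant at its lowest located minimum. The remaining single point gives a 12.1 kcal/mol barrier at ωB97X-D/def2-SVP//B3LYP-D3(BJ)/def2-SVP in the gas phase, in electronic energy, above the reactant at its lowest located minimum.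

Now the two sides of the reaction, with dinitrogen counted apart from the six-membered ring. The level of the optimisation gives a reaction energy of -33.2 kcal/mol at B3LYP-D3(BJ)/def2-SVP in the gas phase, in electronic energy, between the separate, relaxed molecules of the two sides. The single points give a reaction energy of -37.0 kcal/mol at B3LYP/6-31G(d)//B3LYP-D3(BJ)/def2-SVP in the gas phase, in electronic energy, between the separate, relaxed molecules of the two sides and a reaction energy of -38.8 kcal/mol at B3LYP/def2-SVP//B3LYP-D3(BJ)/def2-SVP in the gas phase, in electronic energy, between the separate, relaxed molecules of the two sides. They also give a reaction energy of -37.0 kcal/mol at M06-2X/6-311+G(d,p)//B3LYP-D3(BJ)/def2-SVP in the gas phase, in electronic energy, between the separate, relaxed molecules of the two sides and a reaction energy of -31.4 kcal/mol at ωB97X-D/def2-SVP//B3LYP-D3(BJ)/def2-SVP in the gas phase, in electronic energy, between the separate, relaxed molecules of the two sides.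

The barriers can now be set against the level of the optimisation, one single point at a time. For the first, in electronic energy in the gas phase, the change from B3LYP-D3(BJ)/def2-SVP to B3LYP/6-31G(d)//B3LYP-D3(BJ)/def2-SVP moves the barrier, counted from the reactant at its lowest located minimum, by 0.8 kcal/mol: the two values count as about the same. For the second, in electronic energy in the gas phase, the change from B3LYP-D3(BJ)/def2-SVP to B3LYP/def2-SVP//B3LYP-D3(BJ)/def2-SVP moves the barrier, counted from the reactant at its lowest located minimum, by 0.4 kcal/mol: the two values count as about the same. For the third, in electronic energy in the gas phase, the change from B3LYP-D3(BJ)/def2-SVP to M06-2X/6-311+G(d,p)//B3LYP-D3(BJ)/def2-SVP raises the barrier, counted from the reactant at its lowest located minimum, by 2.0 kcal/mol. Finally, in electronic energy in the gas phase, the change from B3LYP-D3(BJ)/def2-SVP to ωB97X-D/def2-SVP//B3LYP-D3(BJ)/def2-SVP raises the barrier, counted from the reactant at its lowest located minimum, by 4.8 kcal/mol.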